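`C/[N+:7]([CH2-:1])=[CH:6]\c1ccc(F)cc1.C[CH:3]=[CH2:4]`

How high is the barrier in this reaction, and where along the path does the transition state lie?

Let us begin with the ring of atoms in which the bonds change: it has five members, and going round it we meet N7, C1, C3, C4 and C6, which leads back to N7. Here is the reaction as drawn: `C/[N+:7]([CH2-:1])=[CH:6]\c1ccc(F)cc1.C[CH:3]=[CH2:4]>>C[N:7]1[CH2:1][C@H:3](C)[CH2:4][C@@H:6]1c1ccc(F)cc1`. As drawn, from left to right, this step is a 1,3-dipolar cycloaddition of an azomethine ylide to an alkene.

Take the ylide atom by atom. N7 carries the positive charge and a methyl group, and it is joined to both carbons of the dipole. C1 is the methylene end, with the negative charge. C6 is double-bonded to N7 and bears one hydrogen and the fluorophenyl ring. Now the alkene. C3 bears a methyl group and is double-bonded to C4, a methylene end with two hydrogens.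

Compare the two sides of the drawing and you can read off the work to be done. Two bonds form: C6-C4 joins the carbon with the fluorophenyl ring to the methylene end of the alkene, and C1-C3 joins the methylene end of the ylide to the carbon with the methyl group. C6-N7 drops to a single bond, and C4-C3 drops to a single bond. The product is a saturated five-membered ring with a methyl group on N7, a methyl group on C3 and the fluorophenyl ring on C6. The path here runs through the endo transition state.

We need two conventions for the walk along the path. For the energies, unless something else is named, an energy here is an electronic energy at B3LYP-D3(BJ)/def2-SVP in the gas phase and a barrier is counted from the complex of the two partners. For the bonds, by bond order is meant the Wiberg bond order in the IAO basis, by charge the IAO charge. From here on, keep your eye on C6-C4 and C1-C3.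

Where does the transition state lie? The transition state is reached at 34% of the stretch of the path in which the bonds change. And how high does it stand, with what distances across C6-C4 and C1-C3? Once 34% of the stretch of the path in which the bonds change lies behind, the electronic energy at B3LYP-D3(BJ)/def2-SVP in the gas phase has come to 4.0 kcal/mol above the complex of the two partners; C6-C4 measures 2.48 Å (bond order 0.24), C1-C3 measures 2.40 Å (0.27). In barrier terms, the calculation has a barrier that comes to 4.0 kcal/mol above the complex of the two partners, in electronic energy at B3LYP-D3(BJ)/def2-SVP in the gas phase. Right beside it stands a barrier that comes to 4.9 kcal/mol above the complex of the two partners, in electronic energy at ωB97M-V/def2-TZVP//B3LYP-D3(BJ)/def2-SVP in the gas phase.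

How far have C6-C4 and C1-C3 come in bond order at the transition state? The two forming bonds have made 25% of their change in bond order at the transition state, on average: by that measure (under 40% early, over 60% late) it is early; where it lies on the way, in per cent of the stretch, is another measure. Along the path the bonds change in one stage.

Now look once more at C6-C4 and C1-C3, the two new bonds of the ring. Once 96% of the stretch of the path in which the bonds change lies behind, the electronic energy at B3LYP-D3(BJ)/def2-SVP in the gas phase has come to 39.9 kcal/mol below the complex of the two partners; C6-C4 measures 1.79 Å (bond order 0.88), C1-C3 measures 1.63 Å (0.94).

From the point at 96% of that stretch the energy has 15.2 kcal/mol yet to fall to the minimum at the product end of the path. For the step as a whole, the calculation gives a -55.1 kcal/mol reaction energy between the minima at the two ends of the path, in electronic energy at B3LYP-D3(BJ)/def2-SVP in the gas phase. For steps of this kind the more reliable ωB97M-V/def2-TZVP puts the reaction energy about 9 kcal/mol lower than B3LYP-D3(BJ)/def2-SVP does, which would make it about -64 kcal/mol for this step.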